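Start with the groups, straight off the drawing: `COc1ccc([C:6]2=[C:5](C#N)[C@@H:1]3O[C@H:3]2[CH:8]=[CH:2]3)cc1>>COc1ccc(-[c:6]2[c:5](C#N)[cH:1]o[cH:3]2)cc1.[CH:2]#[CH:8]`. A cyano group sits on C5 and a para-methoxyphenyl group sits on C6, and the bond C5-C6 is drawn double. Next to them stand the two bridgehead carbons: C1 is bonded to C5, C3 is bonded to C6, each bears one hydrogen, and the bridge oxygen joins C1 to C3. The other double bond of `COc1ccc([C:6]2=[C:5](C#N)[C@H:1]3[CH:2]=[CH:8][C@@H:3]2O3)cc1`, C8-C2, carries one hydrogen on each carbon and no further group; C2 is bonded to C1 and C8 is bonded to C3. The six carbons of the skeleton make a six-membered ring, and the oxygen spans it from one bridgehead to the other. The step drawn here, read from left to right, is a retro-Diels-Alder loss of an alkyne from a 7-oxanorbornadiene to a furan.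

Two bonds break in this step, C1-C2 and C3-C8, and each joins a bridgehead carbon to the unsubstituted double bond. The cyano group and the para-methoxyphenyl group stand on C5 and C6, one bond away from the bridgeheads, so neither group sits on a carbon of a breaking bond. C8-C2 ends as the triple bond of `C#C`, with the same two hydrogens it carried in the reactant. C5-C6 drops to a single bond, and C1-C5 and C6-C3 each gain double-bond character. Both carbon-oxygen bonds of the bridge stay in place. What is new in `COc1ccc(-[c:6]2[cH:3]o[cH:1][c:5]2C#N)cc1` is the furan ring, built from the bridge oxygen, C1, C5, C6 and C3: C1 and C3 each bear that oxygen and one hydrogen, C5 bears the cyano group and C6 the para-methoxyphenyl group.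

Both barriers count from the reactant at its lowest located minimum, at B3LYP-D3(BJ)/def2-SVP in the gas phase, with geometries and harmonic frequencies of that level; in this class one molecule passes through the saddle point. The energy that vibrations keep at absolute zero, the zero-point energy, differs between starting point and saddle point: that difference is added. This reaction's barrier: 40.4 kcal/mol in electronic energy, 37.0 kcal/mol with zero-point energy; the correction is -3.4 kcal/mol. Four in five of 196 counted reactions of the class show a correction from -3.4 kcal/mol to -2.3 kcal/mol, median -2.9 kcal/mol. Among these reactions a correction of -2.9 kcal/mol brought the electronic barrier to the one with zero-point energy, within a margin of 0.6 kcal/mol, in at least four cases in five. What the median correction gives here, 37.5 kcal/mol, misses the computed 37.0 kcal/mol by 0.5 kcal/mol: inside the margin.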